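The groups on the reacting atoms can be read directly from the drawing of the step, `C=[C:6](N)[CH:9](C)[C:3](C)=[O:5]>>C=[C:6](N)[O:5]/[C:3](C)=[CH:9]/C`. A class means here the same pattern of bonds that form, break or change their order, between the same elements; its members are steps of two public data sets, computed anew. The reactant is a single open-chain molecule, a ketone whose carbonyl carbon C3 carries a methyl group and a double bond to O5. Bonded to C3 is C9, a saturated carbon that bears a methyl group and one hydrogen. The third bond of interest at C9 runs to C6, an alkene carbon that carries an amino group and a double bond to a methylene end. The fragment around C6 is an enamine. The four reacting atoms lie along one chain, in the sequence C6, C9, C3, O5, and the two ends of that chain, C6 and O5, share no bond in the reactant. In this step C6-C9 breaks and C6-O5 forms, and C6 exchanges C9 for O5 as its partner. In the same step C3-C9 rises to a double bond and C3-O5 drops to a single bond. The amino group, the methylene end and both methyl groups stay on the atoms that carried them, and no bond to hydrogen changes. At the saddle point the reacting atoms form a ring of four atoms. The product is an isomer of the reactant, an enol ether, and what is new in it is the oxygen bridge between C6 and C3, with C9 now an alkene carbon.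

The geometries come from B3LYP-D3(BJ)/def2-SVP; the barriers, electronic energies in the gas phase, count from the minimum at the reactant end of the path. The barrier of this step: 82.7 kcal/mol at B3LYP/def2-SVP; 83.0 kcal/mol at B3LYP-D3(BJ)/def2-SVP; the move, +0.3 kcal/mol. Eight of ten of the 241 steps of its class computed alike show a move between -0.4 kcal/mol and +0.7 kcal/mol, with a median of +0.3 kcal/mol: this step lies inside that span. Between B3LYP/def2-SVP and B3LYP-D3(BJ)/def2-SVP the class's median move is small, +0.3 kcal/mol: on a next step of this class computed alike it is the allowance that counts: 0.7 kcal/mol around the barrier at B3LYP/def2-SVP with the median added, as in eight of ten or more of these steps. On this step itself 82.7 kcal/mol with the median added gives 83.0 kcal/mol, 0.0 kcal/mol from the 83.0 kcal/mol at B3LYP-D3(BJ)/def2-SVP: within that allowance; with nothing added the two barriers lie 0.3 kcal/mol apart; this step is itself among the 241 steps counted.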